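`CO[C:7]1(OC)[N:5]=[N:6][C:2](CC#N)(CC#N)[O:4]1`

A: Two methoxy groups sit on C7 and two cyanomethyl groups sit on C2. O4 links those two carbons, and N5 and N6 link them on the other side of the ring. The reaction as drawn is `CO[C:7]1(OC)[N:5]=[N:6][C:2](CC#N)(CC#N)[O:4]1>>CO[C:7](OC)=[O+:4][C-:2](CC#N)CC#N.[N:5]#[N:6]`.

B: Which bonds go?

A: C7-N5 and N6-C2 break.

As drawn, from left to right, this step is a loss of dinitrogen from a 2,5-dihydro-1,3,4-oxadiazole to a short-lived carbonyl ylide.

B: What would one expect from these groups?

A: The forecaster reasoned that lone pairs on O4 and the methoxy oxygens would feed C7 as C7-N5 stretches. It reasoned that the cyano groups would make the negative end at C2 tolerable. The forecaster expected this push and pull to lower the barrier relative to an unsubstituted ring.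

B: And the energy balance?

A: The forecaster argued that breaking two carbon-nitrogen bonds would be costly. It reasoned that the new triple bond and the carbon-oxygen double-bond character at both ends of the ylide would repay that cost. The ylide should remain a high-energy species, and the net gain should stay limited. The step was expected to release energy.

B: How high is the climb?

A: The level is ωB97M-V/def2-TZVP//B3LYP-D3(BJ)/def2-SVP in the gas phase and the energies are given in electronic energy, unless something else is named; a barrier is counted from the reactant at its lowest located minimum. The calculation gives a barrier in electronic energy above the reactant at its lowest located minimum at ωB97M-V/def2-TZVP//B3LYP-D3(BJ)/def2-SVP in the gas phase that comes to 36.0 kcal/mol.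

B: So the forecast?

A: The blind forecast of 31.0 kcal/mol for the barrier in electronic energy above the reactant at its lowest located minimum at ωB97M-V/def2-TZVP//B3LYP-D3(BJ)/def2-SVP in the gas phase came out 5.0 kcal/mol too low.

B: Does the path offer another starting point?

A: Yes, its own reactant end, with a barrier in electronic energy above the minimum at the reactant end of the path at ωB97M-V/def2-TZVP//B3LYP-D3(BJ)/def2-SVP in the gas phase that comes to 34.7 kcal/mol.

B: What do other levels give on the same geometries?

A: The reference is a barrier in electronic energy above the reactant at its lowest located minimum at B3LYP-D3(BJ)/def2-SVP in the gas phase that comes to 26.3 kcal/mol. Set against B3LYP-D3(BJ)/def2-SVP, B3LYP-D3(BJ)/def2-TZVP//B3LYP-D3(BJ)/def2-SVP lowers the barrier, counted from the reactant at its lowest located minimum, by 2.7 kcal/mol, both in electronic energy in the gas phase. Then, set against B3LYP-D3(BJ)/def2-SVP, ωB97X-D/def2-SVP//B3LYP-D3(BJ)/def2-SVP raises the barrier, counted from the reactant at its lowest located minimum, by 9.7 kcal/mol, both in electronic energy in the gas phase. Finally, set against B3LYP-D3(BJ)/def2-SVP, ωB97X-D/def2-TZVP//B3LYP-D3(BJ)/def2-SVP raises the barrier, counted from the reactant at its lowest located minimum, by 7.4 kcal/mol, both in electronic energy in the gas phase.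

B: Where does the step lead?

A: The path ends with a 25.7 kcal/mol reaction energy in electronic energy between the minima at the two ends of the path at ωB97M-V/def2-TZVP//B3LYP-D3(BJ)/def2-SVP in the gas phase. Its ends also show a 23.3 kcal/mol reaction energy in electronic energy between the minima at the two ends of the path at B3LYP-D3(BJ)/def2-SVP in the gas phase. The two sides show a 27.8 kcal/mol reaction energy in electronic energy between the separate, relaxed molecules of the two sides at ωB97M-V/def2-TZVP//B3LYP-D3(BJ)/def2-SVP in the gas phase.

B: And the forecast there?

A: The blind forecast of -8.0 kcal/mol for the reaction energy in electronic energy between the separate, relaxed molecules of the two sides at ωB97M-V/def2-TZVP//B3LYP-D3(BJ)/def2-SVP in the gas phase came out 35.8 kcal/mol too low.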